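`COC(=O)CC[C@:3]1([Cl:1])[N:2]=[N:7]1>>COC(=O)CC[C:3][Cl:1].[N:2]#[N:7]`

`FC(F)(F)OC[C@@:3]1([Cl:1])[N:2]=[N:7]1>>FC(F)(F)OC[C:3][Cl:1].[N:2]#[N:7]`

Each of the two reactions drawn here, read from left to right, is a loss of dinitrogen from a diazirine to a carbene.

The reacting core stays the same in both reactions. Each reactant contains a three-membered diazirine ring of one carbon and two nitrogen atoms. The ring carbon is C3; the ring nitrogens are N2 and N7, joined to each other by a double bond. Besides its bonds to N2 and N7, C3 carries the chlorine atom Cl1 and a methylene carbon. Two bonds break, C3-N2 and C3-N7, and no new bond appears between atoms that were apart. The reactants differ in one group, which is attached to that methylene carbon. In the (methoxycarbonyl)methyl member, this group is a second methylene carbon joined to the carbonyl carbon of a methyl ester. In the trifluoromethoxy member, it is bonded through an oxygen atom, whose other bond goes to a carbon bearing three fluorine atoms. The methylene carbon lies between the changed group and C3, so this group is bonded to no reacting atom. The products of each reaction are dinitrogen, drawn with a triple bond between N2 and N7, and a chlorocarbene, in which C3 keeps two bonds, one to Cl1 and one to the methylene carbon.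

The numbers compared are barriers at B3LYP-D3(BJ)/def2-SVP in the gas phase; both kinds of energy are asked on one set of geometries, optimised at B3LYP-D3(BJ)/def2-SVP, with the harmonic frequencies from there; the zero of both barriers is the reactant at its lowest located minimum; which barrier is the lower is said only for gaps over 1.0 kcal/mol; the zero-point-corrected energy is the electronic energy plus the zero-point energy of the harmonic vibrations.

In electronic energy, the (methoxycarbonyl)methyl member has a barrier of 34.3 kcal/mol and the trifluoromethoxy member one of 31.8 kcal/mol; between the two lies a gap of 2.5 kcal/mol, the trifluoromethoxy member being the lower.

In the zero-point-corrected energy the barrier is 32.0 kcal/mol for the (methoxycarbonyl)methyl member and 29.5 kcal/mol for the trifluoromethoxy member; the gap is 2.5 kcal/mol, and the lower barrier is the trifluoromethoxy member's.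

Going from electronic energy to the zero-point-corrected energy, the barrier of the (methoxycarbonyl)methyl member moves by -2.3 kcal/mol, that of the trifluoromethoxy member by -2.3 kcal/mol: taken as the trifluoromethoxy member's barrier less the (methoxycarbonyl)methyl member's, the gap is -2.5 kcal/mol before the change and after, no move to the tenth.

Over 102 counted pairs, made of 78 reactions of this class, by size, the median move is 2.3 kcal/mol for a barrier and 0.1 kcal/mol for a gap, and eight gaps of ten move by 0.2 kcal/mol or less; counted over the 60 pairs whose gap is called in electronic energy: the same order in the zero-point-corrected energy in 58, the other order in none, too close to call in 2; this pair is one of those counted.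

Turning to a further pair of the class, the gap in the zero-point-corrected energy is estimated as the gap in electronic energy, plus or minus 0.2 kcal/mol in eight cases of ten; against a gap's 0.1 kcal/mol, a barrier's own median move is 2.3 kcal/mol: twice as much or more; the 0.2 kcal/mol comes from the spread of the gaps' moves and holds nothing of the error of the harmonic treatment.

The gap of this pair moves by 0.0 kcal/mol, which lies within the 0.2 kcal/mol of eight in ten; the trifluoromethoxy member has the lower barrier in electronic energy and in the zero-point-corrected energy alike: the order holds.

How often such an estimate holds was counted on some computed cases of the class; for further cases it may hold less often.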